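In `C/[CH:8]=[CH:5]/CCC/[CH:9]=[C:6](\C(F)(F)F)[CH:1]=[CH2:2]>>C[C@H:8]1[CH2:2][CH:1]=[C:6](C(F)(F)F)[C@H:9]2CCC[C@@H:5]21` the bonds to be made are C2-C8 and C9-C5. C2 is the methylene end of the diene part, C8 carries the methyl group, and C9 and C5 are the two carbons joined by the three-carbon chain. Three drawn double bonds go in the process: C2-C1, C6-C9 and C8-C5 each drop to a single bond, while C1-C6 rises to a double bond. The trifluoromethyl group stays on C6. The new six-membered ring runs C2, C1, C6, C9, C5, C8, and the chain closes a five-membered ring onto it. The step drawn here, read from left to right, is an intramolecular Diels-Alder reaction.

The saddle point and the minima on both sides were optimised at B3LYP-D3(BJ)/def2-SVP, and at the saddle point the ring fusion is trans. Every other level here is a single-point energy on those structures. Anyone planning this closure wants a number: how high is the barrier, and how much does that number depend on the level? Barriers are counted from the reactant at its lowest located minimum; unless something else is named they are given in electronic energy, in the gas phase, at B3LYP-D3(BJ)/def2-SVP. On that footing the calculation gives a barrier in electronic energy above the reactant at its lowest located minimum at B3LYP-D3(BJ)/def2-SVP in the gas phase that comes to 20.2 kcal/mol. The first single point gives a barrier in electronic energy above the reactant at its lowest located minimum at PBE0-D3(BJ)/def2-SVP//B3LYP-D3(BJ)/def2-SVP in the gas phase that comes to 17.9 kcal/mol. The second brings a barrier in electronic energy above the reactant at its lowest located minimum at ωB97X-D/def2-SVP//B3LYP-D3(BJ)/def2-SVP in the gas phase that comes to 23.4 kcal/mol. The third brings a barrier in electronic energy above the reactant at its lowest located minimum at ωB97M-V/def2-TZVP//B3LYP-D3(BJ)/def2-SVP in the gas phase that comes to 24.8 kcal/mol.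

Now the other end of the step, the closed product against the open chain. The optimised level arrives at a reaction energy in electronic energy between the separate, relaxed molecules of the two sides at B3LYP-D3(BJ)/def2-SVP in the gas phase that comes to -37.5 kcal/mol. Beside it stands a reaction energy in electronic energy between the separate, relaxed molecules of the two sides at PBE0-D3(BJ)/def2-SVP//B3LYP-D3(BJ)/def2-SVP in the gas phase that comes to -48.1 kcal/mol. The second single point brings a reaction energy in electronic energy between the separate, relaxed molecules of the two sides at ωB97X-D/def2-SVP//B3LYP-D3(BJ)/def2-SVP in the gas phase that comes to -46.4 kcal/mol. The third brings a reaction energy in electronic energy between the separate, relaxed molecules of the two sides at ωB97M-V/def2-TZVP//B3LYP-D3(BJ)/def2-SVP in the gas phase that comes to -41.2 kcal/mol.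

How far does each single point sit from the barrier at the level of the optimisation? For the first of the three, set against B3LYP-D3(BJ)/def2-SVP, PBE0-D3(BJ)/def2-SVP//B3LYP-D3(BJ)/def2-SVP lowers the barrier, counted from the reactant at its lowest located minimum, by 2.3 kcal/mol, both in electronic energy in the gas phase. For the second, set against B3LYP-D3(BJ)/def2-SVP, ωB97X-D/def2-SVP//B3LYP-D3(BJ)/def2-SVP raises the barrier, counted from the reactant at its lowest located minimum, by 3.2 kcal/mol, both in electronic energy in the gas phase. And for the third, set against B3LYP-D3(BJ)/def2-SVP, ωB97M-V/def2-TZVP//B3LYP-D3(BJ)/def2-SVP raises the barrier, counted from the reactant at its lowest located minimum, by 4.6 kcal/mol, both in electronic energy in the gas phase.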